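Start with the reaction as drawn: `C[C:3]1=[CH:7][CH:5]=[CH:8]C1.c1coc(C[CH:6]=[O:4])n1>>C[C@:3]12C[C@H:8]([CH:5]=[CH:7]1)[C@@H:6](Cc1ncco1)[O:4]2`. What sits on the reacting atoms? C3 carries a methyl group and is bonded to the ring methylene, and that methylene is also bonded to C8. C8 carries one hydrogen. C6 is an aldehyde carbon, double-bonded to O4, and it bears a methylene that carries a five-membered ring holding oxygen and nitrogen. The step drawn here, read from left to right, is a hetero-Diels-Alder reaction of a diene with a heterodienophile.

Which bonds change? Two bonds form, C8-C6 and C3-O4. C6-O4 drops to a single bond. In the diene, C5-C7 rises to a double bond, and C8-C5 and C7-C3 drop to single bonds.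

Where do the structures come from? The saddle point and the minima on both sides were optimised at B3LYP-D3(BJ)/def2-SVP. At the saddle point the reacting atoms form a ring of six atoms, and the shape is exo. Every other level you meet today is a single-point calculation on those structures. So you have three questions. How high is the barrier at each level? What is the reaction energy at each level? How far does each level stand from the level of the structures?

One convention for all that comes next: energies are given in electronic energy at B3LYP-D3(BJ)/def2-SVP in the gas phase and a barrier is counted from the separated molecules, unless something else is named.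

What does the level of the structures say? The calculation gives a 12.9 kcal/mol barrier above the separated molecules, in electronic energy at B3LYP-D3(BJ)/def2-SVP in the gas phase. For the whole step you have a reaction energy that comes to -12.9 kcal/mol between the separate, relaxed molecules of the two sides, in electronic energy at B3LYP-D3(BJ)/def2-SVP in the gas phase.

Now take B3LYP/6-31G(d). Here you find a 21.2 kcal/mol barrier above the separated molecules, in electronic energy at B3LYP/6-31G(d)//B3LYP-D3(BJ)/def2-SVP in the gas phase. The whole step comes out with a reaction energy that comes to -6.3 kcal/mol between the separate, relaxed molecules of the two sides, in electronic energy at B3LYP/6-31G(d)//B3LYP-D3(BJ)/def2-SVP in the gas phase. And the shift? With B3LYP-D3(BJ)/def2-SVP as the reference, B3LYP/6-31G(d)//B3LYP-D3(BJ)/def2-SVP gives a barrier, counted from the separated molecules, that is 8.3 kcal/mol higher, in electronic energy in the gas phase.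

Next come two levels that share a functional and differ in basis set, M06-2X/6-311+G(d,p) and M06-2X/def2-TZVP. Take them one at a time. The first yields a 17.3 kcal/mol barrier above the separated molecules, in electronic energy at M06-2X/6-311+G(d,p)//B3LYP-D3(BJ)/def2-SVP in the gas phase. Its figure for the whole step is a reaction energy that comes to -15.9 kcal/mol between the separate, relaxed molecules of the two sides, in electronic energy at M06-2X/6-311+G(d,p)//B3LYP-D3(BJ)/def2-SVP in the gas phase. With B3LYP-D3(BJ)/def2-SVP as the reference, M06-2X/6-311+G(d,p)//B3LYP-D3(BJ)/def2-SVP gives a barrier, counted from the separated molecules, that is 4.4 kcal/mol higher, in electronic energy in the gas phase.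

What about the second basis set? There you read a 19.0 kcal/mol barrier above the separated molecules, in electronic energy at M06-2X/def2-TZVP//B3LYP-D3(BJ)/def2-SVP in the gas phase. Beside it stands a reaction energy that comes to -14.6 kcal/mol between the separate, relaxed molecules of the two sides, in electronic energy at M06-2X/def2-TZVP//B3LYP-D3(BJ)/def2-SVP in the gas phase. With B3LYP-D3(BJ)/def2-SVP as the reference, M06-2X/def2-TZVP//B3LYP-D3(BJ)/def2-SVP gives a barrier, counted from the separated molecules, that is 6.1 kcal/mol higher, in electronic energy in the gas phase.

One level remains, ωB97M-V/def2-TZVP. It assigns the saddle point a 17.4 kcal/mol barrier above the separated molecules, in electronic energy at ωB97M-V/def2-TZVP//B3LYP-D3(BJ)/def2-SVP in the gas phase. For the step as a whole you get a reaction energy that comes to -16.1 kcal/mol between the separate, relaxed molecules of the two sides, in electronic energy at ωB97M-V/def2-TZVP//B3LYP-D3(BJ)/def2-SVP in the gas phase. With B3LYP-D3(BJ)/def2-SVP as the reference, ωB97M-V/def2-TZVP//B3LYP-D3(BJ)/def2-SVP gives a barrier, counted from the separated molecules, that is 4.5 kcal/mol higher, in electronic energy in the gas phase.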